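`CC(C)(c1ccc(Br)cc1)[C:7]#[CH:1].Cl[B:4](Cl)[Cl:2]`

The bonds to be made are C1-B4 and C7-Cl2, and the bond to be broken is B4-Cl2, all labelled in the reaction as drawn: `CC(C)(c1ccc(Br)cc1)[C:7]#[CH:1].Cl[B:4](Cl)[Cl:2]>>CC(C)(c1ccc(Br)cc1)/[C:7](=[CH:1]/[B:4](Cl)Cl)[Cl:2]`. As drawn, from left to right, this step is a haloboration of an alkyne, boron and the halogen adding to one side over four centres. The left side has two molecules. The first, `[CH:1]#[C:7]C(C)(C)c1ccc(Br)cc1`, is a terminal alkyne: C1 is its end carbon and bears the hydrogen, and C7 is its inner carbon, attached to a quaternary carbon that bears two methyl groups and a para-bromophenyl ring. The second, `Cl[B:4](Cl)[Cl:2]`, is boron trichloride, with B4 at its centre and Cl2 as the labelled one of its three chlorine atoms. The right side has a single molecule, `CC(C)(/[C:7]([Cl:2])=[CH:1]/[B:4](Cl)Cl)c1ccc(Br)cc1`, an alkenyl dichloroborane. The new bond C1-B4 joins boron to the end carbon of the former alkyne. B4-Cl2 breaks, and the new bond C7-Cl2 places that chlorine on the inner carbon. C1-C7 is drawn triple on the left and double on the right. Each of C1 and C7 has two neighbours on the left and three on the right. B4 has three bonds on each side: three to chlorine on the left, and two to chlorine and one to C1 on the right. The drawn double bond has B4 and Cl2 on the same side, with the quaternary carbon across from B4. The class is one in which two molecules become one; geometries, harmonic frequencies and energies are all computed at B3LYP-D3(BJ)/def2-SVP in the gas phase; both reaction energies are differences between the separate, relaxed molecules of the two sides, product side less reactant side; free energies are for ideal gases at 298.15 K, each species at 1 atm; the entropy term of a correction is minus that temperature times the change of entropy, so a loss of entropy gives it a plus sign. The electronic reaction energy of this step, -23.7 kcal/mol, becomes -9.3 kcal/mol in free energy: the correction amounts to +14.4 kcal/mol. The entropy term alone comes to +11.9 kcal/mol: the product is one molecule where two moved and turned freely, and that motion is now vibration; beside the entropy term stands +2.5 kcal/mol of zero-point energy and thermal enthalpy. Leaving the class aside and counting all 30,148 computed steps in which two molecules become one, none larger than 28 non-hydrogen atoms, the median of the corrections is +18.1 kcal/mol and four in five fall between +16.0 kcal/mol and +19.8 kcal/mol; so the rule by the count of molecules reads, for a step of no known class: its electronic reaction energy plus 18.1 kcal/mol, with 2.1 kcal/mol as the margin. The margin is too narrow for some kinds of joining, though, whose correction is only about 15 kcal/mol. In this one class 87 steps are counted: median correction +13.9 kcal/mol, four fifths of them between +12.8 kcal/mol and +15.1 kcal/mol; the step told here stands inside that range. The class's rule gives a further step's reaction energy in free energy as its electronic reaction energy plus 13.9 kcal/mol, and its margin is 1.2 kcal/mol, that range's farthest reach from its median, which covers at least four in five of the counted steps; what the margin covers is the correction's spread, not the error of a reaction energy. The rule by the count of molecules, worked on this step, gives -5.6 kcal/mol where the calculation has -9.3 kcal/mol: 3.7 kcal/mol apart, outside that rule's margin of 2.1 kcal/mol. By the class's median, -23.7 kcal/mol plus 13.9 kcal/mol, the estimate for this step is -9.8 kcal/mol: a gap of 0.5 kcal/mol to the computed -9.3 kcal/mol, inside the class's margin of 1.2 kcal/mol; the nearer estimate is the class's.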